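We have three bonds to account for in `[CH:2]#[CH:6].Fc1c(F)c(F)c([S:5][OH:9])c(F)c1F>>Fc1c(F)c(F)c([S@@:5]([CH:6]=[CH2:2])=[O:9])c(F)c1F`: C2-H9 forms, C6-S5 forms, and O9-H9 breaks. Let us read the left side slowly. One molecule holds just two carbons, C2 and C6, joined by a triple bond, each with one hydrogen of its own. The other molecule holds a benzene ring with five fluorine atoms on it; the sixth ring carbon carries S5, S5 carries O9, and O9 carries H9. Now the right side. S5 still carries the ring and O9, and it has taken on C6 as a third neighbour. H9 has left O9 and stands on C2, and C2 and C6 are drawn with a double bond between them, as are S5 and O9, which were singly bonded on the left. So one hydrogen travels from oxygen to carbon, and sulfur gains a carbon neighbour, all in the same step. Five atoms take part: C2, C6, S5, O9 and H9.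

As drawn, from left to right, this step is a syn addition of a sulfenic acid to an alkyne over five centres, giving the vinyl sulfoxide.

Before we walk along the path, we fix our terms on the board. Unless something else is named, barriers are counted from the complex of the two partners and given in electronic energy, in the gas phase, at B3LYP-D3(BJ)/def2-SVP. Charges are IAO charges and bond orders are Wiberg bond orders in the IAO basis. The path has a single stage.

Our eyes stay on H9, which has to pass from O9 to C2, and on the pair S5 and C6. Where along the stretch of bond change does the transition state lie? 48% of the stretch of the path in which the bonds change lies before the transition state. What do C2-H9, C6-S5 and O9-H9 look like at that point? 48% into the stretch of the path in which the bonds change, the electronic energy at B3LYP-D3(BJ)/def2-SVP in the gas phase stands at 17.7 kcal/mol above the complex of the two partners; C2-H9 is 1.42 Å long (bond order 0.38), C6-S5 is 2.38 Å long (0.38), O9-H9 is 1.18 Å long (0.50).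

How much energy does the climb cost us? The calculation puts it at a barrier of 17.7 kcal/mol at B3LYP-D3(BJ)/def2-SVP in the gas phase, in electronic energy, above the complex of the two partners. Beside it stands a barrier of 21.8 kcal/mol at ωB97M-V/def2-TZVP//B3LYP-D3(BJ)/def2-SVP in the gas phase, in electronic energy, above the complex of the two partners.

How far have the bond changes come at this saddle point? Judged by how far the bond changes have come at the transition state, 41% on average (under 40% early, over 60% late), the transition state is central; the per cent of the stretch says where it lies on the way, which is another measure. And how do O9-H9 and C2-H9 stand against each other there? At the transition state, O9-H9 and C2-H9 are about equally far along.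

Then we read C2-H9, C6-S5 and O9-H9 once more, at a point on the far side of the saddle. 99% into the stretch of the path in which the bonds change, the electronic energy at B3LYP-D3(BJ)/def2-SVP in the gas phase stands at 10.8 kcal/mol below the complex of the two partners; C2-H9 is 1.10 Å long (bond order 0.90), C6-S5 is 1.97 Å long (0.79), O9-H9 is 2.00 Å long (0.04). The path goes on beyond the point at 99% of that stretch: the energy there is still 5.9 kcal/mol above the minimum at the product end of the path. The step as a whole comes out with a reaction energy of -16.7 kcal/mol at B3LYP-D3(BJ)/def2-SVP in the gas phase, in electronic energy, between the minima at the two ends of the path.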